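`O=[N:5][CH2:8]N[C:6](O)=[O:1]`

Four atoms carry every change in this step, and at the saddle point they close into a ring of four: C8, C6, O1 and N5. That is where a sceptic has to look before trusting any number. The reaction is `O=[N:5][CH2:8]N[C:6](O)=[O:1]>>O=[N:5][O:1][C:6]1(O)N[CH2:8]1`.

What can be read off the structures? In the reactant `O=[N:5][CH2:8]N[C:6](O)=[O:1]` the nitroso nitrogen N5 is bonded to the methylene carbon C8. C8 is joined through an NH nitrogen to the carbonyl carbon C6, which bears a hydroxyl group and the carbonyl oxygen O1. In the product `O=[N:5][O:1][C:6]1(O)N[CH2:8]1` the nitroso group hangs on O1. Here C8, C6 and the NH nitrogen make a three-membered ring. The list of changes is then short. C8-N5 breaks. N5-O1 forms. C8-C6 forms. C6-O1 drops to a single bond. The nitroso group leaves carbon for oxygen, and the carbon it leaves bonds to the carbon of the former carbonyl group.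

All of this is bookkeeping, and it prices nothing. How high is the saddle point above the reactant minimum? How does the answer depend on the level that is asked? A barrier means something only once its convention is fixed, and here what follows is electronic energy at B3LYP-D3(BJ)/def2-SVP in the gas phase wherever nothing else is named, with each barrier counted from the minimum at the reactant end of the path. The saddle point and the minima on either side of it were optimised at B3LYP-D3(BJ)/def2-SVP, and every other level enters as a single point on those structures.

Now the barrier itself, at all four levels side by side: with the saddle point and the minima on both sides kept as optimised at B3LYP-D3(BJ)/def2-SVP, the barrier in electronic energy above the minimum at the reactant end of the path in the gas phase comes to 73.9 kcal/mol at B3LYP-D3(BJ)/def2-SVP, 74.4 kcal/mol at B3LYP/def2-SVP, 80.9 kcal/mol at M06-2X/def2-TZVP and 79.9 kcal/mol at ωB97M-V/def2-TZVP.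

What separates the two ends of the path? At the geometry's own level the calculation finds a reaction energy in electronic energy between the minima at the two ends of the path at B3LYP-D3(BJ)/def2-SVP in the gas phase that comes to 56.3 kcal/mol. Dropping the dispersion term leaves a reaction energy in electronic energy between the minima at the two ends of the path at B3LYP/def2-SVP//B3LYP-D3(BJ)/def2-SVP in the gas phase that comes to 56.1 kcal/mol. The next level in the row returns a reaction energy in electronic energy between the minima at the two ends of the path at M06-2X/def2-TZVP//B3LYP-D3(BJ)/def2-SVP in the gas phase that comes to 52.9 kcal/mol. The fourth level yields a reaction energy in electronic energy between the minima at the two ends of the path at ωB97M-V/def2-TZVP//B3LYP-D3(BJ)/def2-SVP in the gas phase that comes to 53.0 kcal/mol.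

There remain the shifts of the barrier against the level of the geometry, taken in the same order. What does the dispersion term do by itself? Here, at B3LYP-D3(BJ)/def2-SVP, in electronic energy, the D3(BJ) dispersion term moves the barrier, counted from the minimum at the reactant end of the path, by 0.5 kcal/mol, which counts as about the same. Next in the row, going from B3LYP-D3(BJ)/def2-SVP to M06-2X/def2-TZVP//B3LYP-D3(BJ)/def2-SVP, in electronic energy in the gas phase, raises the barrier, counted from the minimum at the reactant end of the path, by 7.0 kcal/mol. For the remaining level, going from B3LYP-D3(BJ)/def2-SVP to ωB97M-V/def2-TZVP//B3LYP-D3(BJ)/def2-SVP, in electronic energy in the gas phase, raises the barrier, counted from the minimum at the reactant end of the path, by 6.0 kcal/mol.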